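The forecaster saw the structures, the bonds that change, the level of theory, the medium and what was asked. It saw no number from the calculation: no energy, no length, no bond order.

The step, with labels on the reacting atoms, is `C/[N:4]=[N+:2](\C)[N-:1]C.O=[N+]([O-])[CH:3]=[CH2:9]>>C[N:4]1[N:2](C)[N:1](C)[C@@H:3]([N+](=O)[O-])[CH2:9]1`. The step drawn here, read from left to right, is a 1,3-dipolar cycloaddition of an azimine to an alkene. Partner A is `C/[N:4]=[N+:2](\C)[N-:1]C`, which bears N1, N2 and N4, and partner B is `[CH2:9]=[CH:3][N+](=O)[O-]`, which bears C3 and C9.

What can be read off the drawing? The three nitrogens form a chain with N2 in the middle, and each of them carries a methyl group. N2 has the formal positive charge, N1 the formal negative charge, and N4 is double-bonded to N2. In the alkene, C3 carries the nitro group and C9 is the methylene end. Two bonds form, N4-C9 and N1-C3, and N1, N2, N4, C3 and C9 end up in a five-membered ring. N4-N2 drops to a single bond, and C9-C3 drops to a single bond.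

What did the forecaster make of these structures? The forecaster pictured partner A as a symmetric dipole with its negative charge shared between N1 and N4. The forecaster pictured partner B as a strongly electron-poor alkene. Donation from the filled orbital of partner A into the empty orbital of partner B was thought to rule the encounter.

Which forming bond should lead? The forecaster argued that C9 should be the better acceptor and that it should be the more open carbon. The forecaster reasoned that C3 should be the site where negative charge gathers. The forecaster concluded that N4-C9 should be clearly shorter than N1-C3 at the transition state.

How high should the climb be? The forecaster reasoned that the donation should ease the electronic part of the barrier. The forecaster reasoned that a free energy counted from separated molecules should carry an entropic cost on top.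

How should the saddle point look? The forecaster concluded that the transition state should be early because both forming bonds should still be long.

Now the calculation. How high is the climb? Before any figure, the terms: unless the sentence names something else, read every energy as free energy (low modes after Grimme, 1 atm) at ωB97M-V/def2-TZVP on geometries from B3LYP-D3(BJ)/def2-SVP in the gas phase and every barrier as measured from the separated molecules. The path computed for this step runs through the exo saddle point. Between the frontier orbitals of the two partners, the gap from the HOMO of partner B to the LUMO of partner A at B3LYP-D3(BJ)/def2-SVP, 7.7 eV, is larger than the gap from the HOMO of partner A to the LUMO of partner B at B3LYP-D3(BJ)/def2-SVP, 2.9 eV. Then comes the price of reshaping both partners for the saddle point, with the return from their contact: the 13.8 kcal/mol of electronic energy to distort partner A, the 12.2 kcal/mol of electronic energy to distort partner B and the electronic interaction energy of -20.8 kcal/mol between them add up to the barrier of 5.2 kcal/mol in electronic energy above the separated molecules at B3LYP-D3(BJ)/def2-SVP in the gas phase. For the whole climb the calculation gives a 26.2 kcal/mol barrier at ωB97M-V/def2-TZVP//B3LYP-D3(BJ)/def2-SVP in the gas phase, in free energy (low modes after Grimme, 1 atm), above the separated molecules. The blind forecast of 21.0 kcal/mol for the barrier in free energy (low modes after Grimme, 1 atm) above the separated molecules at ωB97M-V/def2-TZVP//B3LYP-D3(BJ)/def2-SVP in the gas phase came out 5.2 kcal/mol too low. From one side of the arrow to the other stands a -21.3 kcal/mol reaction energy at ωB97M-V/def2-TZVP//B3LYP-D3(BJ)/def2-SVP in the gas phase, in free energy (low modes after Grimme, 1 atm), between the separate, relaxed molecules of the two sides.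

Where do the two forming bonds stand at the saddle point? The optimised structure shows N4-C9 measuring 1.85 Å at the transition state; the forecast of 2.05 Å for N4-C9 came out 0.20 Å too long. The other forming bond appears in the same structure with N1-C3 measuring 2.58 Å. The forecast of 2.45 Å for N1-C3 came out 0.13 Å too short, which counts as a hit. The product carries N4-C9 measuring 1.45 Å at the product end of the path and N1-C3 measuring 1.45 Å.

The remaining question needs a yardstick: by bond order is meant the Wiberg bond order in the IAO basis, at B3LYP-D3(BJ)/def2-SVP. The two new bonds show an N4-C9 bond order of 0.54 at the transition state and an N1-C3 bond order of 0.21. The bonds of the starting skeleton show an N4-N2 bond order of 1.19, a C9-C3 bond order of 1.39 and an N2-N1 bond order of 1.44. N4-C9 stands at 53% of its change in bond order, and N1-C3 stands at 19% of its change in bond order. On average the two forming bonds stand at 36% of their change in bond order. The structure has a synchronicity of 0.54 at the transition state. The saddle point has a single imaginary frequency of 378i cm-1, and N4-C9 makes up 83% of the stretching of the two forming bonds in the imaginary mode. Along the path the bonds change in one stage. The blind forecast that the transition state would be early holds: the transition state is early.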